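`COC(=O)[N:6]=[N+:3]=[N-:2].C[CH:5]=[CH2:4]>>COC(=O)[N:6]1[N:3]=[N:2][C@H:5](C)[CH2:4]1`

`COC(=O)[N:6]=[N+:3]=[N-:2].COB(OC)[CH:5]=[CH2:4]>>COB(OC)[C@@H:5]1[N:2]=[N:3][N:6](C(=O)OC)[CH2:4]1`

Each of the two reactions drawn here, read from left to right, is a 1,3-dipolar cycloaddition of an azide to an alkene.

A single group separates the two drawings: the methyl member carries a methyl group on C5, where the dimethoxyboryl member carries a dimethoxyboryl group, its boron bonded to C5 and to two methoxy oxygens. The varied group thus sits directly on a reacting atom, one that gains a bond. In the methyl member the alkene is propene, and in the dimethoxyboryl member it is dimethoxy(vinyl)borane; in each, C5 is double-bonded to C4, the terminal methylene carbon. The azide is the same molecule in both members: a chain of three nitrogens, with N6 bonded to the carbonyl carbon of a methoxycarbonyl group, N3 in the middle with a formal positive charge, and N2 at the end with a formal negative charge. Two bonds form, N6-C4 and N2-C5, and none is drawn as breaking. N6-N3 drops to a single bond, and C4-C5 drops to a single bond. N3-N2 stands as a double bond in the drawn product. Each product is a triazoline, a ring of five atoms running N6, N3, N2, C5, C4. N6 bears the methoxycarbonyl group, C4 is a ring methylene, and C5 is a stereocentre bearing the varied group.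

All barriers here are electronic energies in the gas phase; a barrier means, for both members, the height above the separated molecules; no lower barrier is named where the two lie within 1.0 kcal/mol; no structure is optimised anew for either level: the geometries are those of B3LYP-D3(BJ)/def2-SVP.

At M06-2X/def2-TZVP, the methyl member has a barrier of 23.3 kcal/mol and the dimethoxyboryl member one of 18.6 kcal/mol, a gap of 4.7 kcal/mol with the dimethoxyboryl member as the lower.

The methyl member comes to a barrier of 21.1 kcal/mol at ωB97M-V/def2-TZVP, the dimethoxyboryl member to one of 16.2 kcal/mol: the two lie 4.9 kcal/mol apart, and the dimethoxyboryl member has the lower barrier.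

Going from M06-2X/def2-TZVP to ωB97M-V/def2-TZVP, the barrier of the methyl member moves by -2.2 kcal/mol, that of the dimethoxyboryl member by -2.4 kcal/mol; the gap, the dimethoxyboryl member's barrier less the methyl member's, goes from -4.7 kcal/mol to -4.9 kcal/mol: a move of 0.2 kcal/mol.

Taking the counted pairs of the class together, 490 pairs of 505 reactions, the sizes of the moves have these medians: 2.3 kcal/mol for a barrier, 0.2 kcal/mol for a gap; for eight of ten gaps the move is 0.4 kcal/mol or less; counted over the 271 pairs whose gap is called at M06-2X/def2-TZVP: the same order at ωB97M-V/def2-TZVP in 256, the other order in none, too close to call in 15; this pair is one of those counted.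

With a further pair of the class in view, the gap at ωB97M-V/def2-TZVP is usually found within 0.4 kcal/mol of the gap at M06-2X/def2-TZVP; the barriers themselves move at least twice as far: 2.3 kcal/mol in the median against 0.2 kcal/mol; the 0.4 kcal/mol comes from the spread of the gaps' moves and says nothing of the error of either level.

With 0.2 kcal/mol, the move of this pair's gap lies within the allowance of 0.4 kcal/mol; the order of the two holds, with the dimethoxyboryl member the lower at M06-2X/def2-TZVP as at ωB97M-V/def2-TZVP.

How often such an estimate holds was counted on some computed cases of the class; for further cases it may hold less often.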